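`O=[C:3]=[CH:9]Cl.C1C[CH:6]=[CH:2]O1>>O=[C:3]1[C@H:9](Cl)[C@H:6]2CCO[C@@H:2]12`

`O=[C:3]=[CH:9]Br.C1C[CH:6]=[CH:2]O1>>O=[C:3]1[C@H:9](Br)[C@H:6]2CCO[C@@H:2]12`

The two reactions shown share their class: either one, taken from left to right as drawn, is a [2+2] cycloaddition of a ketene with an alkene to a cyclobutanone.

Chlorine in the chloro member, bromine in the bromo member: that is the single change between the two reactions. Each left-hand side holds two molecules: a ketene, whose C9 carries the halogen and one hydrogen and is double-bonded to C3, and the five-membered ring ether `[CH:6]1=[CH:2]OCC1`, with its double bond between C2 and C6. Each right-hand side holds one molecule, a cyclobutanone fused to that five-membered ring, the two rings sharing the atoms C2 and C6. Both reactions change the same bonds. C9-C6 forms and C3-C2 forms, and these two new bonds close the four-membered ring of C3, C9, C6 and C2. C9-C3 drops to a single bond, and C2-C6 drops to a single bond. The halogen sits directly on C9, an atom whose bonds change: on the left-hand side at the end of the ketene, on the right-hand side on the ring carbon between C3 and C6.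

Right-hand side less left-hand side, taken between the separate, relaxed molecules of the two sides: that is either member's reaction energy; structures are not part of the comparison: reactants and products are those optimised at B3LYP-D3(BJ)/def2-SVP for both levels; the reaction energies compared are electronic ones, for the gas phase; which member has the lower, that is the more negative, reaction energy is said only for differences above 1.0 kcal/mol.

The chloro member has a reaction energy of -30.5 kcal/mol at B3LYP-D3(BJ)/def2-SVP, the bromo member one of -29.5 kcal/mol; with a difference of 1.0 kcal/mol no lower member is named.

The reaction energies at ωB97M-V/def2-TZVP are -31.0 kcal/mol (the chloro member) and -29.9 kcal/mol (the bromo member); the difference comes to 1.1 kcal/mol, and the lower value belongs to the chloro member.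

The difference, the bromo member's reaction energy less the chloro member's, is itself a reaction energy: that of a formal exchange, the bromo member's reaction run forwards and the chloro member's run backwards.

Between B3LYP-D3(BJ)/def2-SVP and ωB97M-V/def2-TZVP the shifts in reaction energy are -0.5 kcal/mol for the chloro member, -0.4 kcal/mol for the bromo member: the difference goes from +1.0 kcal/mol to +1.1 kcal/mol, a change of 0.1 kcal/mol.

In this class, where 40 pairs of 53 reactions are counted, the median shift of a reaction energy is 0.8 kcal/mol in size, the median change of a difference 0.4 kcal/mol; eight in ten differences change by 0.7 kcal/mol or less; of 36 pairs with a lower member at B3LYP-D3(BJ)/def2-SVP, that member is still the lower at ωB97M-V/def2-TZVP in 36, the other one in none, and the call is too close in none; the pairs counted for the class include this pair.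

In the case of one more pair from this class, estimate the difference at ωB97M-V/def2-TZVP by the one at B3LYP-D3(BJ)/def2-SVP; eight times out of ten the two lie within 0.7 kcal/mol; the ranking is kept in 36 of 36 ranked pairs; one reaction energy alone shifts by 0.8 kcal/mol in the median, at least double the 0.4 kcal/mol of a difference; agreement between the two settings is counted; the accuracy of either level is a separate matter.

This pair's own difference changes by 0.1 kcal/mol between the two settings, within the rule's 0.7 kcal/mol; at B3LYP-D3(BJ)/def2-SVP no lower member can be named, while at ωB97M-V/def2-TZVP the chloro member lies lower.

How often such an estimate holds was counted on some computed cases of the class; for further cases it may hold less often.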